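Start with what is drawn. The reaction is `[CH:7]#[N+:9][O-:4].O=C1C=C(Cl)C(=O)[CH:2]=[CH:1]1>>O=C1C=C(Cl)C(=O)[C@@H:2]2[O:4][N:9]=[CH:7][C@H:1]12`. On the left, C7 carries one hydrogen and a triple bond to N9; N9 bears a formal positive charge and holds O4, which bears a formal negative charge. In the other partner, C1 and C2 are the two hydrogen-bearing carbons of a ring double bond, and each stands beside a carbonyl carbon. The chlorine sits on the other ring double bond, on the carbon beside the carbonyl group that is bonded to C2. The step drawn here, read from left to right, is a 1,3-dipolar cycloaddition of a nitrile oxide to an alkene. C7-C1 forms as a new bond, O4-C2 forms as a new bond, C7-N9 drops to a double bond, and C1-C2 drops to a single bond. The product as drawn holds a ring of five atoms, C7, N9, O4, C2 and C1, fused to the six-membered ring.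

What has to be known before a barrier means anything? Which energy is counted, by which method, and from what starting point? Here the level is ωB97M-V/def2-TZVP//B3LYP-D3(BJ)/def2-SVP in the gas phase, energies are told in electronic energy and a barrier is measured from the separated molecules, save where something else is named. For the step drawn, the calculation arrives at a barrier of 11.0 kcal/mol in electronic energy above the separated molecules at ωB97M-V/def2-TZVP//B3LYP-D3(BJ)/def2-SVP in the gas phase.

Is the separated pair the one possible start? The two partners also form a complex, a minimum at the reactant end of the path. The same saddle point carries a barrier of 16.3 kcal/mol in electronic energy above the complex of the two partners at ωB97M-V/def2-TZVP//B3LYP-D3(BJ)/def2-SVP in the gas phase. How far apart do the two zeros lie on the surface where the geometries were optimised? Counted from the complex of the two partners the barrier in electronic energy at B3LYP-D3(BJ)/def2-SVP in the gas phase is 6.8 kcal/mol higher than counted from the separated molecules. The depth of the complex is no sharp number here: in a double-zeta basis close partners borrow each other's basis functions, and that lowers both the complex and the transition state by a few kcal/mol against the separated molecules.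

That leaves the energy method. What happens when the structures stay put and only the method is exchanged? With the saddle point and the minima on both sides kept as optimised at B3LYP-D3(BJ)/def2-SVP, the barrier in electronic energy above the separated molecules in the gas phase comes to 6.5 kcal/mol at B3LYP-D3(BJ)/def2-SVP, 11.3 kcal/mol at B3LYP/6-31G(d), 11.5 kcal/mol at M06-2X/6-311+G(d,p), 11.2 kcal/mol at ωB97X-D/6-311+G(d,p) and 11.0 kcal/mol at ωB97M-V/def2-TZVP. How far does each of three of these methods stand from the one that produced the geometries? In the first comparison, set against B3LYP-D3(BJ)/def2-SVP, B3LYP/6-31G(d)//B3LYP-D3(BJ)/def2-SVP raises the barrier, counted from the separated molecules, by 4.8 kcal/mol; both barriers are in electronic energy in the gas phase. In the second, set against B3LYP-D3(BJ)/def2-SVP, M06-2X/6-311+G(d,p)//B3LYP-D3(BJ)/def2-SVP raises the barrier, counted from the separated molecules, by 5.0 kcal/mol; both barriers are in electronic energy in the gas phase. In the third, set against B3LYP-D3(BJ)/def2-SVP, ωB97X-D/6-311+G(d,p)//B3LYP-D3(BJ)/def2-SVP raises the barrier, counted from the separated molecules, by 4.7 kcal/mol; both barriers are in electronic energy in the gas phase.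

One question remains: where does the step lead? The path ends with a reaction energy of -35.4 kcal/mol in electronic energy between the minima at the two ends of the path at ωB97M-V/def2-TZVP//B3LYP-D3(BJ)/def2-SVP in the gas phase. The path also carries a reaction energy of -26.5 kcal/mol in electronic energy between the minima at the two ends of the path at B3LYP-D3(BJ)/def2-SVP in the gas phase.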